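As drawn, the reactant of the methyl member is `[H]/N=[CH:7]/[C:5](=N/[H])[C:9](C)=[C:3](C)N` and that of the amino member is `[H]/N=[CH:7]/[C:5](=N/[H])[C:9](C)=[C:3](N)N`. In both, C7 is the carbon of an imine group and is bonded to C5, which carries an imine nitrogen of its own. C5 is bonded to C9, which bears a methyl group, and C9 is doubly bonded to C3, which bears an amino group. The one change sits on C3: its remaining substituent is a methyl group in one reactant and an amino group in the other. C3 is an atom that receives a new bond. Between reactant and product, C3-C7 forms and C5-C7 breaks, and the four reacting atoms make a ring at the transition state. In the products, `[H]/N=[CH:7]/[C:3](C)(N)[C:9](C)=[C:5]=N` and `[H]/N=[CH:7]/[C:3](N)(N)[C:9](C)=[C:5]=N`, C3 has four single bonds and C5 stands between two double bonds.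

The forecaster reasoned that the transition state would be polarised, with negative charge gathering on C7 and positive charge spread over the frame of C5, C9 and C3. It reasoned that a donor at the end of that frame should stabilise the transition state. The forecaster judged an amino group a stronger donor than a methyl group, so that the positive charge would be shared by two nitrogens. The forecaster thought that the extra stabilisation of the amino reactant would weigh less than this gain. The amino member was therefore expected to have the lower barrier, by a clear gap.

For the energies that speak to this, the level is B3LYP-D3/TZVP in the gas phase and the energies are given in electronic energy, unless something else is named; a barrier is counted from the reactant as the data set optimised it on its own. The energies are the RGD1 data set's own, at B3LYP-D3/TZVP; the set assigned each saddle point to its reaction with a trained classifier and reports no path followed from any of them at a DFT level; bond orders and charges are ours, at B3LYP-D3(BJ)/def2-SVP on the data set's geometries. The calculation gives the difference between the two reactions plainly: the barrier in electronic energy at B3LYP-D3/TZVP in the gas phase (above the reactant as the data set optimised it on its own) of the amino member lies 3.4 kcal/mol above that of the methyl member. On which barrier lies below the other: the blind forecast that the amino member would have the lower barrier does not hold: the barrier in electronic energy at B3LYP-D3/TZVP in the gas phase (above the reactant as the data set optimised it on its own) for the amino member, 71.4 kcal/mol, is higher than that for the methyl member, 68.0 kcal/mol. On the size of the gap: the blind forecast of 4.0 kcal/mol for the gap by which the amino member would lie below the other, both barriers taken in electronic energy at B3LYP-D3/TZVP in the gas phase (above the reactant as the data set optimised it on its own), came out 7.4 kcal/mol too large.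

The two product sides come next, and the calculation finds that the reaction energy in electronic energy at B3LYP-D3/TZVP in the gas phase (between the molecules of the two sides, each as the data set optimised it on its own) for the amino member, 24.3 kcal/mol, is higher than that for the methyl member, 13.1 kcal/mol.

The saddle points can now be set side by side, and for this charges are IAO charges and bond orders are Wiberg bond orders in the IAO basis, at B3LYP-D3(BJ)/def2-SVP on the data set's geometries. The varied group stands on C3. The bond to ask about at that atom is C3-C7, and here the calculation finds that the share of its change in bond order that C3-C7 has made at the transition state of the methyl member, 42%, is larger than that at the transition state of the amino member, 36%. For the bond that C7 gives up, C5-C7, it finds that the share of its change in bond order that C5-C7 has made at the transition state of the methyl member, 49%, is smaller than that at the transition state of the amino member, 57%. On the position of the saddle point between the two sides, the transition state is central in both members.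

The charges on the reacting atoms remain. At the substituted carbon the calculation finds that the charge on C3 at the transition state of the methyl member, 0.22 e, is more negative than that at the transition state of the amino member, 0.31 e. At the carbon that C7 leaves, the charge on C5 at the transition state of the methyl member, 0.17 e, and that at the transition state of the amino member, 0.18 e, are about the same. At the migrating carbon itself, the charge on C7 at the transition state of the methyl member, -0.06 e, is more positive than that at the transition state of the amino member, -0.11 e. Which of these charges goes with the barrier in this pair?

In this pair the lower barrier in electronic energy at B3LYP-D3/TZVP in the gas phase goes with the less negative charge on C7 at the transition state.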